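In `[CH:9]#[N+:5][S-:7].CO/[CH:3]=[CH:4]/C=O>>CO[C@H:3]1[CH:9]=[N:5][S:7][C@@H:4]1C=O`, a methoxy group sits on C3 and a formyl group on C4, the two carbons of the alkene double bond. The step drawn here, read from left to right, is a 1,3-dipolar cycloaddition of a nitrile sulfide to an alkene. The left side holds two molecules. The first is an open chain of three heavy atoms: C9 carries one hydrogen and a triple bond to N5, N5 bears a formal positive charge, and the terminal S7 bears a formal negative charge. The second is the alkene, where C3 and C4 each carry one hydrogen and the methoxy and formyl groups stand trans across the double bond. The right side is one molecule with a five-membered ring and no formal charges. Its new bonds are C9-C3 and S7-C4. C3-C4 drops to a single bond, and C9-N5, triple on the left, is drawn double in the ring. C3 and C4 are stereocentres in this molecule, each drawn with a defined configuration. The geometries come from B3LYP-D3(BJ)/def2-SVP and stay the same at both levels; by reaction energy is meant the difference between the separate, relaxed molecules of the two sides; electronic energies in the gas phase are used throughout. This step's reaction energy is -33.5 kcal/mol at B3LYP-D3(BJ)/def2-SVP and -30.9 kcal/mol at B3LYP-D3(BJ)/def2-TZVP: a shift of +2.6 kcal/mol. In this class, with 792 steps counted, the median shift is +3.6 kcal/mol and eight of ten fall between +2.7 kcal/mol and +4.7 kcal/mol; among those counted, this step lies under that span. As to a further step of the class, add 3.6 kcal/mol to its reaction energy at B3LYP-D3(BJ)/def2-SVP to estimate the one at B3LYP-D3(BJ)/def2-TZVP, with a margin of 1.1 kcal/mol, as far as that span reaches from the median; it is the shift's spread that the margin measures: how near either level comes to the true value is another matter. Worked on this step, -33.5 kcal/mol plus 3.6 kcal/mol makes -29.9 kcal/mol; the calculation at B3LYP-D3(BJ)/def2-TZVP has -30.9 kcal/mol, 1.0 kcal/mol away, inside the margin; a step beyond the span's end nearer the median can still lie inside the margin, which is the span's longer side. With the geometries unchanged, a better level, ωB97M-V/def2-TZVP, gives this step a reaction energy of -41.7 kcal/mol.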